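Note to self, this step, straight from the drawing. Groups at the reacting atoms in `CC/[N:6]=[N+:2](\C)[N-:4]C(C)=O.C[CH:8]=[CH2:3]>>CC[N:6]1[N:2](C)[N:4](C(C)=O)[C@@H:8](C)[CH2:3]1`: an ethyl group on N6, a methyl group on N2, an acetyl group on N4, a methyl group on C8, and C3 as a bare methylene end. As drawn, from left to right, this step is a 1,3-dipolar cycloaddition of an azimine to an alkene.

Left side: the azimine is an open chain of three nitrogens, N6, N2 and N4, with N2 in the middle. N6 is double-bonded to N2, N2 carries the formal plus charge and N4 the formal minus charge. Its partner is propene, with the double bond between C8 and C3. Right side: one neutral molecule, a saturated five-membered ring of N6, N2, N4, C8 and C3. New on the product side: N6-C3, joining the ethyl-bearing nitrogen to the methylene end, and N4-C8, joining the acetyl-bearing nitrogen to the carbon with the methyl group. Nothing breaks as drawn. N6-N2 drops to a single bond and C3-C8 drops to a single bond. Both formal charges are gone. C8 is a stereocentre in the product, drawn as one configuration, with a methyl group, a hydrogen, N4 and C3 around it.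

Both levels are run on one set of geometries, from B3LYP-D3(BJ)/def2-SVP; a reaction energy is the difference between the separate, relaxed molecules of the two sides; all energies are electronic energies in the gas phase. At B3LYP/def2-SVP this step's reaction energy is -40.5 kcal/mol; at B3LYP-D3(BJ)/def2-SVP it is -49.8 kcal/mol: the reaction energy shifts by -9.3 kcal/mol. For this class (232 counted steps), the shift has a median of -9.4 kcal/mol, eight of ten from -10.9 kcal/mol to -7.8 kcal/mol; this step is among those counted and lies inside that span. On a further step of the class, the class's rule gives its reaction energy at B3LYP-D3(BJ)/def2-SVP as the one at B3LYP/def2-SVP less 9.4 kcal/mol, give or take 1.6 kcal/mol (how far the span above reaches from its median); what the margin covers is the shift's spread among the counted steps, not the error of either level. For this step the rule yields -40.5 kcal/mol less 9.4 kcal/mol, that is -49.9 kcal/mol; the value computed at B3LYP-D3(BJ)/def2-SVP is -49.8 kcal/mol; the difference, 0.1 kcal/mol, is inside the margin.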